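How high is the barrier of this step, and what number does each kind of energy give it? The drawing reads `C/[N+:9]([CH2-:6])=[CH:3]\[C:4](C)=O.C1COC([C:2]#[CH:1])O1>>C[N:9]1[CH2:6][C:2](C2OCCO2)=[CH:1][C@H:3]1[C:4](C)=O`. In the first partner, C3 carries a hydrogen and an acetyl group and is doubly bonded to the positive N9; N9 also bears a methyl group and the negative methylene end C6. In the second partner, C1 carries a hydrogen and C2 a dioxolane ring. Two bonds must form, C3-C1 and C6-C2. The product's new ring has five members.

The step drawn here, read from left to right, is a 1,3-dipolar cycloaddition of an azomethine ylide to an alkyne.

The forecaster reasoned that the ketone stabilised the ylide and that the ylide would be less reactive than a bare one. The forecaster reasoned that the alkyne was not strongly activated and that orbital overlap would be only moderately favourable. The forecaster concluded that a real barrier would remain above the complex. The forecaster reasoned that two new single bonds would replace one pi bond of the alkyne and the delocalised system of the ylide. It expected a strongly exothermic step even with the ylide's stabilisation lost.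

Unless something else is named, barriers are counted from the complex of the two partners and given in electronic energy, in the gas phase, at ωB97M-V/def2-TZVP//B3LYP-D3(BJ)/def2-SVP. The calculation assigns this step a 7.9 kcal/mol barrier at ωB97M-V/def2-TZVP//B3LYP-D3(BJ)/def2-SVP in the gas phase, in electronic energy, above the complex of the two partners. The blind forecast of 13.0 kcal/mol for the barrier in electronic energy above the complex of the two partners at ωB97M-V/def2-TZVP//B3LYP-D3(BJ)/def2-SVP in the gas phase lies 5.1 kcal/mol over the calculated value.

The next kind of energy brings in the vibrations, and the step then has a 7.8 kcal/mol barrier at ωB97M-V/def2-TZVP//B3LYP-D3(BJ)/def2-SVP in the gas phase, in electronic energy with zero-point energy, above the complex of the two partners. Passing to enthalpy, the saddle point stands at a 7.2 kcal/mol barrier at ωB97M-V/def2-TZVP//B3LYP-D3(BJ)/def2-SVP in the gas phase, in enthalpy, above the complex of the two partners. Harmonic free energy comes next, with an 8.3 kcal/mol barrier at ωB97M-V/def2-TZVP//B3LYP-D3(BJ)/def2-SVP in the gas phase, in free energy (harmonic, 1 atm), above the complex of the two partners. The treatment of low modes after Grimme gives each vibration an entropy between that of a harmonic oscillator and that of a free rotor, the softer vibrations lying closer to the rotor, while zero-point energy and enthalpy stay harmonic. With this treatment, the step shows an 8.3 kcal/mol barrier at ωB97M-V/def2-TZVP//B3LYP-D3(BJ)/def2-SVP in the gas phase, in free energy (low modes after Grimme, 1 atm), above the complex of the two partners. The other standard state brings an 8.3 kcal/mol barrier at ωB97M-V/def2-TZVP//B3LYP-D3(BJ)/def2-SVP in the gas phase, in free energy (harmonic, 1 M), above the complex of the two partners. Combined with the low-mode treatment, that standard state yields an 8.3 kcal/mol barrier at ωB97M-V/def2-TZVP//B3LYP-D3(BJ)/def2-SVP in the gas phase, in free energy (low modes after Grimme, 1 M), above the complex of the two partners.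

What remains is where the step leads. The path has a reaction energy of -64.5 kcal/mol at B3LYP-D3(BJ)/def2-SVP in the gas phase, in electronic energy, between the minima at the two ends of the path. The step also shows a reaction energy of -70.9 kcal/mol at ωB97M-V/def2-TZVP//B3LYP-D3(BJ)/def2-SVP in the gas phase, in electronic energy, between the minima at the two ends of the path. The blind forecast of -52.0 kcal/mol for the reaction energy in electronic energy between the minima at the two ends of the path at ωB97M-V/def2-TZVP//B3LYP-D3(BJ)/def2-SVP in the gas phase lies 18.9 kcal/mol over the calculated value.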